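What could the forecaster see, and what stayed hidden from it? It could see the drawn reaction: `CO[C@:1]12[CH:8]=[CH:10][C@H:5]([C:2](=O)[O:11]1)[CH:9]=[C:3]2C>>CO[c:1]1[cH:8][cH:10][cH:5][cH:9][c:3]1C.O=[C:2]=[O:11]`. Energies, lengths and bond orders of the calculation stayed out of its sight.

The drawing itself can be read without any computer. The six-membered ring runs through C1, C8, C10, C5, C9 and C3. C1 carries a methoxy group, C3 carries a methyl group, and C5 carries one hydrogen. A two-atom bridge joins C1 to C5: O11 is bonded to C1, C2 is bonded to C5, and C2 is the carbonyl carbon between them. Two bonds must break, C5-C2 and C1-O11. What leaves is `O=C=O`, and what stays is `COc1ccccc1C`.

The step drawn here, read from left to right, is a retro-Diels-Alder loss of carbon dioxide from the bicyclic adduct of a 2-pyrone and an alkyne.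

What could somebody holding only these drawings work out from them? The forecaster reasoned that the new benzene ring and the release of carbon dioxide would make the step strongly downhill. It reasoned that the transition state should therefore come early, with both breaking bonds only moderately stretched. The forecaster argued that the methoxy oxygen could support positive character at C1 as C1-O11 loosened. The forecaster expected C5-C2 to lag at the plain methine C5, with C1-O11 the longer of the two at the transition state. The forecaster thought that the transition state would already share in the stabilisation of the forming ring, which should lower the barrier. It guessed a distance for each of the two bonds and a height for the barrier.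

What has to be known first is how much energy separates the two ends of the step. Unless something else is named, an energy here is an electronic energy at ωB97M-V/def2-TZVP on geometries from B3LYP-D3(BJ)/def2-SVP in the gas phase and a barrier is counted from the reactant at its lowest located minimum. For this step the calculation arrives at a -40.3 kcal/mol reaction energy between the separate, relaxed molecules of the two sides, in electronic energy at ωB97M-V/def2-TZVP//B3LYP-D3(BJ)/def2-SVP in the gas phase.

A reaction energy leaves the height of the pass open. How high is that pass, and how much does the answer depend on the method?

Keeping the structures of the saddle point and of the minima on both sides as B3LYP-D3(BJ)/def2-SVP gave them, the barrier in electronic energy above the reactant at its lowest located minimum in the gas phase is 7.6 kcal/mol at B3LYP-D3(BJ)/def2-SVP, 7.2 kcal/mol at B3LYP/6-31G(d), 6.9 kcal/mol at B3LYP-D3(BJ)/6-31G(d), 11.8 kcal/mol at M06-2X/6-311+G(d,p) and 11.5 kcal/mol at ωB97M-V/def2-TZVP. The blind forecast of 26.0 kcal/mol for the barrier in electronic energy above the reactant at its lowest located minimum at ωB97M-V/def2-TZVP//B3LYP-D3(BJ)/def2-SVP in the gas phase lies 14.5 kcal/mol over the calculated value.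

Next comes the geometry: how far must each bond stretch on the way to the saddle point? Take the carbon-carbon bond. The optimised structures run from a C5-C2 distance of 1.55 Å at the reactant end of the path to a C5-C2 distance of 1.66 Å at the transition state. The forecast of 1.88 Å for C5-C2 is 0.22 Å longer than the calculated value.

The carbon-oxygen bond needs the same two numbers. Here the path runs from a C1-O11 distance of 1.48 Å at the reactant end of the path to a C1-O11 distance of 1.92 Å at the transition state. The forecast of 2.05 Å for C1-O11 is 0.13 Å longer than the calculated value and counts as a hit.

Distances of two different kinds of bond are hard to set side by side, and a second measure is wanted. By bond order is meant the Wiberg bond order in the IAO basis, by charge the IAO charge, at B3LYP-D3(BJ)/def2-SVP. At the saddle point, the bond order of C1-O11 at the transition state, 0.42, is smaller than that of C5-C2, 0.74. Inside the bridge the same structure has a bond order of 1.34 for O11-C2 at the transition state. In the ring stand a bond order of 1.78 for C10-C8 and a bond order of 1.75 for C9-C3.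

Does the path pause anywhere on the way? Along the path the bonds change in one stage, with a synchronicity of 0.53 at the transition state.

Raw orders still need a scale: what share of each bond's whole change has been covered at the top of the pass? C5-C2 stands at 18% of its change in bond order at the transition state, and C1-O11 stands at 50% of its change in bond order. On average the two breaking bonds stand at 34% of their change in bond order. As to the place of the saddle point along the path, the blind forecast that the transition state would be early holds: the transition state is early.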